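Look at the groups around the reacting atoms, and take them from the drawing: `CC(=O)c1ccc(/[N:9]=[CH:8]/[CH:5]=[N+:7]=[N-:4])cc1>>CC(=O)c1ccc(-[n:9]2[cH:8][cH:5][n:7][n:4]2)cc1`. As drawn, from left to right, this step is a ring closure of an alpha-diazoimine to a 1,2,3-triazole. What sits on N9? A benzene ring, which carries an acetyl group para to that nitrogen. N9 is the imine nitrogen, double-bonded to C8, and C8 bears one hydrogen. Its neighbour C5, joined to C8 by a single bond, also bears one hydrogen and carries the diazo group. In that group you read N7 with a formal plus charge and the terminal N4 with a formal minus charge. Which atoms have to meet? N9 and N4, the two ends of the open chain N9, C8, C5, N7, N4. And what is new in the product? N9-N4 forms, and this new bond closes a five-membered ring. N9-C8 and C5-N7 drop to single bonds, and C8-C5 rises to a double bond. N9 now bears the benzene ring and two ring neighbours, C8 and N4. N4 now has N9 and N7 as its neighbours and carries no formal charge, and N7 has lost its formal charge as well. Measured from the minimum at the reactant end of the path, the two barriers share one level, B3LYP-D3(BJ)/def2-SVP, which also gave geometries and harmonic frequencies; the gas counts as ideal, 1 atm, 298.15 K; in this class one molecule passes through the saddle point. Zero-point energy, thermal enthalpy and entropy all change on the way up; the first two changes, and minus the temperature times the third, make the electronic barrier a free energy of activation. A correction of +0.7 kcal/mol leads from this step's barrier of 7.5 kcal/mol in electronic energy to 8.2 kcal/mol in free energy. Taken alone the entropy term amounts to +1.5 kcal/mol; with one molecule, translation is kept and rotation nearly so, and what changes is vibration. Among 38 steps of this class the correction runs from +0.2 kcal/mol to +1.1 kcal/mol in four cases of five, with +0.8 kcal/mol as its median; the step told here lies inside that range. An estimate for a further step of the class: its electronic barrier and 0.8 kcal/mol on top, give or take 0.6 kcal/mol; at least four counted steps in five bear that out. Tried on this step: 7.5 kcal/mol and 0.8 kcal/mol add up to 8.3 kcal/mol; the calculation gives 8.2 kcal/mol: 0.1 kcal/mol off, inside the margin.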